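Question: at what point of its path does the saddle point of this step lie, and where does that put the step among the steps of its class?

The path starts at the reactant end, with every bond still as drawn on the left of this reaction: `c1ccc([C:2]2=[N:9][C@H:1](c3ccccc3)[CH2:6]2)cc1>>c1ccc([C:2](/[N:9]=[CH:1]/c2ccccc2)=[CH2:6])cc1`. As drawn, from left to right, this step is a four-electron ring opening of a 1-azetine. The reactant is a four-membered ring of three carbons and one nitrogen, and the ring holds one carbon-nitrogen double bond.

In the reactant, C2 and N9 share that double bond. N9 is also bonded to C1, C1 to C6, and C6 to C2, and this closes the ring. C2 bears a phenyl group and carries no hydrogen. C1 bears a phenyl group and one hydrogen, and it is a stereocentre as drawn. C6 is a methylene carbon with two hydrogens, and it stands between C1 and C2. N9 bears no group: it has its double bond to C2 and its single bond to C1. C1 and C2 are therefore the two ring atoms with phenyl groups, and each of them is bonded to both N9 and C6.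

Now the changes, read from left to right. C6-C1 breaks, and with it the ring opens. It is the one bond lost as drawn, and no new bond between separate atoms appears. C6-C2 rises to a double bond. N9-C1 rises to a double bond. C2-N9 drops to a single bond. All four bonds that change lie among C1, C2, C6 and N9, and the bonds of the two phenyl groups stay as drawn.

The product is an open chain. C6 is its methylene end, double-bonded to C2. C2 is single-bonded to N9, and N9 is double-bonded to C1. C2 still bears its phenyl group, and C1 still bears its phenyl group and its hydrogen. C1 is a stereocentre in the reactant alone, and in the product it is a carbon of the double bond to N9.

Energies are electronic, at B3LYP-D3(BJ)/def2-SVP in the gas phase, counted from the minimum at the reactant end of the path; how far a bond has come means the share made of its change in Wiberg bond order between the path's two ends. 26.8 kcal/mol is the barrier, -8.3 kcal/mol the reaction energy. The saddle point in numbers: C6-C1 2.10 Å (bond order 0.55). The 284 steps of its class, computed alike, have a median of 46% for how far the breaking bond has come at the saddle point, and eight of ten lie between 44% and 50%; here it is 45%: this step lies at the lower edge of that span, within a point of its end. Of these steps the half with a reaction energy of -6.2 kcal/mol or under has its saddle points at a median of 45%, the other half at 47%: in this class the bonds have come less far at the saddle points of the more downhill steps; this step is of the more downhill half. Three classes computed alike, in the order of their median reaction energies, each with that median and with the median of how far the bonds have come at its saddle points: 123 steps of the kind a 1,3-dipolar cycloaddition of an azomethine ylide to an alkyne: -67.2 kcal/mol, 21%; 174 steps of the kind a 6 pi electrocyclic ring closure: -22.7 kcal/mol, 40%; this step's own class, 284 steps: -6.2 kcal/mol, 46%. Within 4 points of the median of this step's class: there lie eight of ten or more of its steps, and so much a next step of the class has to allow for; less far the more downhill that next step is.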